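`Clc1ccc([N:4]=[N+:9]=[N-:5])cc1.C/[CH:6]=[CH:2]\CC#N`

Start with the ring of five atoms in which the bonds change: N4, N9 and N5 of the azide, C6 and C2 of the alkene. As drawn, the reaction is `Clc1ccc([N:4]=[N+:9]=[N-:5])cc1.C/[CH:6]=[CH:2]\CC#N>>C[C@H:6]1[N:4](c2ccc(Cl)cc2)[N:9]=[N:5][C@H:2]1CC#N`. The step drawn here, read from left to right, is a 1,3-dipolar cycloaddition of an azide to an alkene.

The azide `[N-:5]=[N+:9]=[N:4]c1ccc(Cl)cc1` has three nitrogens in a row. N4 carries the chlorophenyl ring, N9 in the middle has the formal plus charge, and N5 at the end has the formal minus charge. The alkene `C/[CH:6]=[CH:2]\CC#N` has a methyl group on C6, and on C2 a methylene that carries the cyano group. Two bonds form, N4-C6 and N5-C2, and these tie the two molecules into one. The double bond C6-C2 drops to a single bond. N4-N9 drops to a single bond as well. The product `C[C@@H:6]1[C@H:2](CC#N)[N:5]=[N:9][N:4]1c1ccc(Cl)cc1` holds a five-membered ring with three nitrogens in a row and two carbons, with the chlorophenyl ring on N4, the methyl group on C6 and the side chain with the cyano group on C2. The chlorine and the cyano group are drawn alike on both sides. All of that can be read off the drawing. What it leaves open is the cost of the step and the place of its top on the path, and those take numbers.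

For the energies, the level is B3LYP-D3(BJ)/def2-SVP in the gas phase, the energies are given in electronic energy and a barrier is counted from the complex of the two partners, unless something else is named. For the bonds, by bond order is meant the Wiberg bond order in the IAO basis.

Take the pairs of atoms that have to end up bonded, N4 with C6 and N5 with C2, and read their distances and bond orders at a point on the path. The point at 24% of the stretch of the path in which the bonds change has an electronic energy at B3LYP-D3(BJ)/def2-SVP in the gas phase of 15.7 kcal/mol above the complex of the two partners, with 2.38 Å for N4-C6 (bond order 0.14), 2.33 Å for N5-C2 (0.17).

Along the stretch where N4-C6 and N5-C2 change, where does the transition state lie? The transition state is reached at 42% of the stretch of the path in which the bonds change. How high is the barrier for closing N4-C6 and N5-C2? The climb comes out as a barrier of 18.1 kcal/mol above the complex of the two partners, in electronic energy at B3LYP-D3(BJ)/def2-SVP in the gas phase. Beside it stands a barrier of 23.1 kcal/mol above the complex of the two partners, in electronic energy at ωB97M-V/def2-TZVP//B3LYP-D3(BJ)/def2-SVP in the gas phase.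

Taking the two forming bonds as a pair, how far has their change gone at the transition state? At the transition state the two forming bonds stand, on average, at 34% of their change in bond order; under 40% counts as early and over 60% as late, so it is early; the per cent of the stretch measures something else, the place on the way. Along the path the bonds change in one stage.

Now look at N4-C6 and N5-C2 once more. The point at 97% of the stretch of the path in which the bonds change has an electronic energy at B3LYP-D3(BJ)/def2-SVP in the gas phase of 10.3 kcal/mol below the complex of the two partners, with 1.65 Å for N4-C6 (bond order 0.85), 1.54 Å for N5-C2 (0.95). At 97% of that stretch the path is not yet at its end: the energy there lies 12.6 kcal/mol above the minimum at the product end of the path. The step has a reaction energy that comes to -22.9 kcal/mol between the minima at the two ends of the path, in electronic energy at B3LYP-D3(BJ)/def2-SVP in the gas phase.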